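Which groups sit at the reacting atoms of `CC(C)O[C@:8]1(C)[CH:7]=[CH:5][O:9]1>>CC(C)O/[C:8](C)=[CH:7]/[CH:5]=[O:9]`? The step drawn here, read from left to right, is a four-electron ring opening of a 2H-oxete.

C8 carries a methyl group and an isopropoxy group, joined through the isopropoxy oxygen, and it is drawn as a stereocentre. C7 and C5 each carry one hydrogen, and O9 carries no group. The reactant is a four-membered ring of C8, C7, C5 and O9, with C5 and C7 doubly bonded.

Which bonds change between the two sides? O9-C8 breaks. O9-C5 rises to a double bond, C7-C8 rises to a double bond, and C5-C7 drops to a single bond.

What is the product as drawn? It is an open chain ending in an aldehyde at C5 and O9, with the isopropoxy group and C5 on opposite sides of C7-C8.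

Each barrier stands above the reactant at its lowest located minimum; all barriers rest on electronic energies from B3LYP-D3(BJ)/def2-SVP; no structure was relaxed in a solvent model: each such model acts on the gas-phase geometries as they are.

For this step the calculation gives a barrier of 8.6 kcal/mol in the gas phase and of 6.2 kcal/mol in a conductor-like polarizable continuum model of acetonitrile; the shift with the change of medium is -2.4 kcal/mol.

Looking at all 318 counted steps of this class, this change of medium moves the barrier by -1.7 kcal/mol in the median; -2.4 kcal/mol to -0.8 kcal/mol covers eight of ten steps; this step belongs to those counted and lies at the lower edge of that span.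

If a further step of this class is in question, take 1.7 kcal/mol off the value in the gas phase, and the result estimates that step's barrier in the conductor-like model of acetonitrile, the margin being 0.9 kcal/mol, the span's greatest distance from the median; no error of a continuum model is in that margin, only the spread of the shift; the margin of this class is larger than half of its median shift (0.9 kcal/mol against 1.7 kcal/mol): in eight of ten counted steps the barrier shifts the same way, by -2.4 kcal/mol at one end and -0.8 kcal/mol at the other.

For the step at hand, 8.6 kcal/mol less 1.7 kcal/mol gives 6.9 kcal/mol, and the calculation in the conductor-like model of acetonitrile has 6.2 kcal/mol, a distance of 0.7 kcal/mol, inside the margin; without the 1.7 kcal/mol of the rule the gap is 2.4 kcal/mol.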